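Start with what is drawn. The diene `Cl[C:8]1=[CH:2][CH:9]=[CH:3]C1` is a five-membered ring with a chlorine on C8, one end of the diene; the other end, C3, carries only a hydrogen. The alkene `COC(=O)[C:4](Br)=[CH2:7]` has a bromine and a methyl ester group on C4, while C7 is a plain methylene end. In this step C8-C7 forms and C3-C4 forms. C2-C9 rises to a double bond, and C8-C2, C9-C3 and C7-C4 each drop to a single bond. The product `COC(=O)[C@:4]1(Br)[CH2:7][C@@:8]2(Cl)[CH:2]=[CH:9][C@@H:3]1C2` is a bridged bicycle in which both C8 and C4 bear a halogen and four non-hydrogen neighbours. The reacting atoms form a ring of six at the transition state, which is exo, with the ester s-cis.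

From the structures alone, the forecaster reasoned that the ester would make the alkene a willing partner. It thought the bromine on C4 would help a little electronically, but that it would also cost something at the new quaternary centre. The chlorine on C8 was expected to draw electron density out of the diene and so push the barrier up. The forecaster judged this placement of chlorine relative to ester and bromine to be the less suited pairing. The reaction energy should be strongly negative, the forecaster argued, because two pi bonds are traded for two sigma bonds, and it expected the two halogen-bearing centres to take some of that back.

Before any energy, the convention: the level is ωB97M-V/def2-TZVP//B3LYP-D3(BJ)/def2-SVP in the gas phase and the energies are given in electronic energy, unless something else is named; a barrier is counted from the separated molecules. For the climb to this saddle point the calculation gives a 12.7 kcal/mol barrier in electronic energy above the separated molecules at ωB97M-V/def2-TZVP//B3LYP-D3(BJ)/def2-SVP in the gas phase. The blind forecast of 20.0 kcal/mol for the barrier in electronic energy above the separated molecules at ωB97M-V/def2-TZVP//B3LYP-D3(BJ)/def2-SVP in the gas phase was 7.3 kcal/mol too high. From reactants to product there is a reaction energy in electronic energy between the separate, relaxed molecules of the two sides at ωB97M-V/def2-TZVP//B3LYP-D3(BJ)/def2-SVP in the gas phase that comes to -33.3 kcal/mol. On that quantity, the blind forecast of -30.0 kcal/mol for the reaction energy in electronic energy between the separate, relaxed molecules of the two sides at ωB97M-V/def2-TZVP//B3LYP-D3(BJ)/def2-SVP in the gas phase was 3.3 kcal/mol too high.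

The same saddle point carries other values when the method is changed: keeping the structures of the saddle point and of the minima on both sides as B3LYP-D3(BJ)/def2-SVP gave them, the barrier in electronic energy above the separated molecules in the gas phase is 6.5 kcal/mol at B3LYP-D3(BJ)/def2-SVP, 9.0 kcal/mol at M06-2X/6-31G(d), 12.8 kcal/mol at M06-2X/def2-TZVP, 15.5 kcal/mol at ωB97X-D/def2-TZVP and 12.7 kcal/mol at ωB97M-V/def2-TZVP. Set against the geometry's own method, in electronic energy in the gas phase, the change from B3LYP-D3(BJ)/def2-SVP to M06-2X/6-31G(d)//B3LYP-D3(BJ)/def2-SVP raises the barrier, counted from the separated molecules, by 2.6 kcal/mol. With the same functional and another basis, in electronic energy in the gas phase, the change from B3LYP-D3(BJ)/def2-SVP to M06-2X/def2-TZVP//B3LYP-D3(BJ)/def2-SVP raises the barrier, counted from the separated molecules, by 6.4 kcal/mol. Finally, in electronic energy in the gas phase, the change from B3LYP-D3(BJ)/def2-SVP to ωB97X-D/def2-TZVP//B3LYP-D3(BJ)/def2-SVP raises the barrier, counted from the separated molecules, by 9.0 kcal/mol.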